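The bonds to be made and broken can be read off the drawing of the step: `CC[C:5](=[CH2:2])[O:8][B:3](C)C.[CH2:4]=[O:6]>>CC[C:5]([CH2:2][CH2:4][O:6][B:3](C)C)=[O:8]`. The step drawn here, read from left to right, is an aldol addition of a boron enolate to an aldehyde over a ring of six in which boron passes from the enolate's oxygen to the aldehyde's. On the left stand two molecules. The first, `[CH2:2]=[C:5](CC)[O:8][B:3](C)C`, is the boron enolate: C5 carries an ethyl group and O8, and a double bond joins C5 to the methylene carbon C2. O8 is bonded to B3, and B3 carries two methyl groups. The second, `[CH2:4]=[O:6]`, is formaldehyde, with a double bond between C4 and O6 and two hydrogens on C4. On the right stands one molecule, `CC[C:5](=[O:8])[CH2:2][CH2:4][O:6][B:3](C)C`, a ketone that also holds a boron-oxygen bond. Two bonds form: C2-C4 is the new carbon-carbon bond, and B3-O6 is the new bond from boron to the former aldehyde oxygen. One bond breaks: O8-B3 is lost. C5-O8 rises to a double bond, the carbonyl of the ketone. C2-C5 drops to a single bond, and O6-C4 drops to a single bond as well. The chain of the product reads C5, C2, C4, O6, B3, with C2 and C4 as two neighbouring methylene carbons. The comparison is of electronic energies in the gas phase; both levels are run on one set of geometries, from B3LYP-D3(BJ)/def2-SVP; a reaction energy is the difference between the separate, relaxed molecules of the two sides. The reaction energy of this step is -34.8 kcal/mol at B3LYP/def2-SVP, -37.4 kcal/mol at B3LYP-D3(BJ)/def2-SVP, a shift of -2.6 kcal/mol. Within the class, over 54 counted steps, the median shift is -5.6 kcal/mol, with eight of ten between -7.0 kcal/mol and -2.9 kcal/mol; among those counted, this step lies over that span. For a further step in this class, take 5.6 kcal/mol off its reaction energy at B3LYP/def2-SVP to estimate the one at B3LYP-D3(BJ)/def2-SVP, usually to within 2.7 kcal/mol, that span's farthest reach from its median; the margin is on the shift between the two levels alone, not on how accurate either level is. On this step: -34.8 kcal/mol less 5.6 kcal/mol gives -40.4 kcal/mol; the calculation at B3LYP-D3(BJ)/def2-SVP has -37.4 kcal/mol, a gap of 3.0 kcal/mol, outside the margin.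

How often such an estimate holds was counted on some computed cases of the class; for further cases it may hold less often.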